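Here is the step as drawn: `O=C1CO[C@H](CO)[C@@H](O)[C@@H]1[OH:5].Cn1cc[n+:8]([C:3](C)=O)c1.CC(=O)[O-:6]>>C[C:3](=O)[O:5][C@@H]1C(=O)CO[C@H](CO)[C@H]1O.CC(=O)[OH:6].Cn1cc[n:8]c1`. The substrate is a six-membered ring with one ring oxygen, a ketone, two hydroxyl groups and a hydroxymethyl arm. O5 is the oxygen of the hydroxyl group next to the ketone, and it bears H5. In the acetyl methylimidazolium, the acetyl carbon C3 sits on N8, a nitrogen of the positively charged ring. O6 is an oxygen of the acetate, which carries the negative charge. On the product side O5-C3 and H5-O6 are new bonds, while C3-N8 and O5-H5 are lost. The substrate now carries an acetyl group on O5, the acetate has become acetic acid and the methylimidazole ring is neutral.

The step is an acyl transfer from an acyl imidazolium ion to an alcohol, with a carboxylate taking the proton.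

The forecaster saw the drawings, the changing bonds, the method and what was asked, and no number. The forecaster reasoned that the positive ring would make the acetyl carbon very electrophilic and the departing ring an excellent leaving group. The forecaster expected acetate in the gas phase to be a strong base, with proton removal and attack well coupled. The forecaster thought the neighbouring ketone would make the hydroxyl group more acidic and O5 a somewhat weaker nucleophile. The forecaster judged that the main cost would be giving up part of the strong attraction between the ions and bending the flat acyl centre into a pyramid. The forecaster concluded that the stabilised reactants would offset much of the high reactivity. The forecaster expected O5-C3 to be well formed but long at the saddle point, compared with a normal single bond. The forecaster reasoned that attack on C3 would need substantial alkoxide character at O5. The forecaster expected O5-H5 to be stretched, with H5 moved well toward O6 and short of full transfer.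

A neural network potential named OrbMol v2 gave both geometries and energies. The potential was built to copy ωB97M-V/def2-TZVPD. Every electronic energy includes a correction from a small network trained on related steps at the potential's target DFT level. Barriers are counted from the reactant-side minimum, as gas-phase electronic energy; at the start of the path the molecules form a single complex.

How high is the step? In the calculation it has a barrier that comes to 8.8 kcal/mol. The blind forecast of 11.0 kcal/mol for the barrier lies 2.2 kcal/mol over the calculated value. Its overall balance is an energy of reaction of -17.8 kcal/mol from the first minimum to the last, where the products lie together as one complex. The barrier starts from a single arrangement and conformer of the partners, and a lower one may exist.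

On to the bonds. The bond orders are Wiberg values, computed with GFN2-xTB. The acetyl group on the ring shows C3-N8 at 1.46 Å at the start of the path. Beside it stands C3-N8 at 1.50 Å at the saddle point, with a bond order of 0.84 for C3-N8. The proton's new partner O6 has H5-O6 measuring 1.14 Å at the saddle point, with a bond order of 0.52 for H5-O6. Acetic acid shows H5-O6 at 0.99 Å at the product end of the path.

The acetylated product shows an O5-C3 length of 1.36 Å at the path's end. The ester bond in the other picture has a bond order of 0.27 for O5-C3 at the transition state and O5-C3 at 2.03 Å at the saddle point. The forecast of 1.75 Å for O5-C3 is 0.28 Å shorter than the calculated value.

The hydroxyl group of the substrate shows O5-H5 of length 0.99 Å at the reactant end. Its counterpart has a bond order of 0.31 for O5-H5 at the saddle point and O5-H5 at 1.28 Å in the transition structure. The guess of 1.25 Å for O5-H5 is 0.03 Å shorter than the calculated value. The electronic energies hold no zero-point energy, and a hydrogen moves in this step. A hydrogen bond that is not drawn joins the former H5 to a bridging oxygen at the end. A hydrogen bond that is not drawn joins a hydroxyl hydrogen that stays on its atom to an oxygen (two bonds from O6) at all three points. The path ends with the imidazole off the carbon, and a shallow adduct in between cannot be ruled out at the reference level.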